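The problem as set is the ring opening `C[CH:9]1[N:8]=[C:3]1[C:7]1=NC1>>C[CH:9]=[N+:8]=[C-:3][C:7]1=NC1`. How high is the barrier above the reactant, and what is the reaction energy? The convention for the answer comes next.

The saddle point and the energies are the RGD1 data set's: electronic energies at B3LYP-D3/TZVP in the gas phase, each side as the set optimised it. The set assigned the saddle point to this reaction with a trained classifier and reports no path followed from it at a DFT level. Bond orders (Wiberg, IAO basis) and IAO charges are ours, at B3LYP-D3(BJ)/def2-SVP on the set's geometries.

The solution begins with the drawn structures. In the reactant, C9, N8 and C3 make up a three-membered ring; C9 bears a methyl group and a hydrogen, and C3 is bonded to C7 of a second three-membered ring. In the product that first ring is open: C9-C3 breaks, and C9-N8 rises to a double bond. N8 then carries a formal positive charge and C3 a formal negative one. The reacting atoms form a ring of three at the saddle point.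

The forecaster reasoned that breaking a carbon-carbon single bond to give separated charges is costly. It thought that opening the small ring would repay only part of that cost. The methyl group and the neighbouring ring were expected to stabilise the developing charges somewhat, and the absence of a surrounding medium should keep the barrier high. The forecaster pictured a late saddle point, so the breaking bond should be stretched beyond bonding range.

For the climb the calculation gives a 43.3 kcal/mol barrier above the reactant. On that height: the blind forecast of 41.0 kcal/mol for the barrier came out 2.3 kcal/mol too low. For the balance between the two sides the calculation gives a reaction energy that comes to -1.0 kcal/mol. The back reaction has a reverse barrier above the product that comes to 44.3 kcal/mol.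

How far apart are the two carbons at the saddle point? The calculation gives a C9-C3 distance of 1.95 Å at the transition state and a bond order of 0.45 for C9-C3. On the position: this is a late transition state, and C9-C3 has made 62% of its change in bond order at the transition state. On the distance: the forecast of 2.15 Å for C9-C3 came out 0.20 Å too long.

In short: a barrier of 43.3 kcal/mol above the reactant at B3LYP-D3/TZVP; a reaction energy of -1.0 kcal/mol at B3LYP-D3/TZVP.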